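Let us take stock of what the forecaster had in front of it. It saw the two drawn molecules, the product, the list of bonds that change, and the question. It saw no number from any calculation. You are in the same position for the next few minutes, so look at the structures with me.

To fix the names, partner A is `[NH2:4]/[CH:7]=[CH:8]\O`, which bears N4, H4, C7 and C8, and partner B is `C=[C:6]=[N:3]C`, which bears N3 and C6. What has to happen? C6-C8 forms, which ties the two molecules by a new carbon-carbon link. N3-H4 forms and N4-H4 breaks, so one hydrogen moves from the nitrogen of one molecule to the nitrogen of the other. How many atoms take part? Count them round: C8, C7, N4, H4, N3, C6. That is a ring of six atoms at the transition state. The hydroxyl group stands on C8 and the amino group on C7. The methyl group stands on N3.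

Now the forecast. The forecaster reasoned that the amino group would push electron density toward C8. It thought the hydroxyl group would push the other way, but it judged that the nitrogen lone pair should outweigh it. C8 was therefore expected to be the attacking carbon, and the forecaster pictured C6 as the carbon that would accept the attack. On the hydrogen, the forecaster argued that a hydrogen on nitrogen should move readily, and that N3 should be a willing acceptor. It therefore expected the carbon-carbon contact to be already close at the saddle point, and it expected H4 to be stretched only a short way from N4 there. For the energy, the forecaster reasoned that a polar pairing of this kind should cost less than an all-hydrocarbon relative would. It also thought that giving up two pi systems and ordering six atoms would still have a price. As to the place of the saddle point on the way from reactants to product, the forecaster concluded that it would be central.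

What does the calculation give? Begin with the geometry. The hydrogen starts with N4-H4 measuring 1.02 Å at the reactant end of the path. The saddle point shows C6-C8 at 2.11 Å and N3-H4 at 1.35 Å and N4-H4 at 1.25 Å at the transition state. For where these bonds are heading, the calculation gives C6-C8 measuring 1.53 Å at the product end of the path and N3-H4 measuring 1.02 Å.

How far have the bonds changed? A word on the measure: the bond orders are of Wiberg's kind, in the IAO basis and the charges are IAO charges, at B3LYP-D3(BJ)/def2-SVP. With that settled, C6-C8 stands at 37% of its change in bond order at the transition state, and N4-H4 stands at 44% of its change in bond order. For the bond to the receiving nitrogen, N3-H4 stands at 44% of its change in bond order. Over the set, the three forming and breaking bonds have made 42% of their change in bond order on average. And on the course of the path, along the path the bonds change in one stage.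

Does charge move between the molecules? In the calculation, partner A has given up 0.15 e of charge at the transition state.

Now you need an energy, and an energy needs a convention: barriers are counted from the separated molecules; unless something else is named they are given in electronic energy, in the gas phase, at ωB97M-V/def2-TZVP//B3LYP-D3(BJ)/def2-SVP. How high is the climb? The calculation gives a barrier of 25.4 kcal/mol in electronic energy above the separated molecules at ωB97M-V/def2-TZVP//B3LYP-D3(BJ)/def2-SVP in the gas phase. You can also ask what the climb is made of at the level of the geometry, where the 30.4 kcal/mol of electronic energy to distort partner A, the 18.2 kcal/mol of electronic energy to distort partner B and the electronic interaction energy of -30.8 kcal/mol between them add up to the barrier of 17.8 kcal/mol in electronic energy above the separated molecules at B3LYP-D3(BJ)/def2-SVP in the gas phase.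

That leaves the verdicts, item by item. On the carbon-carbon distance: the blind forecast of 2.05 Å for C6-C8 at the transition state came out 0.06 Å too short, which counts as a hit. On the bond that lets the hydrogen go: the forecast of 1.15 Å for N4-H4 came out 0.10 Å too short, which counts as a hit. On the place of the saddle point: the blind forecast that the transition state would be central holds: the transition state is central. On the barrier: the blind forecast of 18.0 kcal/mol for the barrier in electronic energy above the separated molecules at ωB97M-V/def2-TZVP//B3LYP-D3(BJ)/def2-SVP in the gas phase came out 7.4 kcal/mol too low.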